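Here is the step, and your task today is to name the bonds that have to be made and broken: `COc1ccc([C@@:7]2(C)[CH:4]=[CH:8][CH2:5]2)cc1>>COc1ccc(/[C:7](C)=[CH:4]\[CH:8]=[CH2:5])cc1`. Look at the left side. It holds a ring of four carbon atoms with one double bond in it. Now the labels. C7 is the ring carbon that carries a methyl group and a phenyl ring with a methoxy group at its para position. C7 is bonded to C4 and to C5. C4 and C8 share the ring double bond, and each bears one hydrogen. C5 is a methylene bonded to C8 and to C7.

Now the right side. What has gone? C7-C5 breaks, and that is the one bond lost outright. Which atoms become bonded that were unbonded on the left? None: every other pair of labelled neighbours stays joined, and what changes there is the order. C7-C4 rises to a double bond. C8-C5 rises to a double bond. C4-C8 drops to a single bond.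

So what do you get? An open chain of four carbons, running C7, C4, C8, C5, with a double bond at each end, a single bond in the middle and a terminal methylene at C5. What becomes of C7? On the left it has four single bonds and is a stereocentre; on the right it is a doubly bonded carbon that keeps its methyl group and its aryl ring. The drawn product also gives the geometry at C7-C4: the aryl ring and C8 stand on the same side, the methyl group on the opposite side. No atom enters or leaves, so reactant and product are isomers.

How high is the saddle point between these two structures?

No structure was relaxed in a solvent: each number there rests on single points at the gas-phase geometries and is set against the gas phase; energies are electronic, at B3LYP-D3(BJ)/def2-SVP, the barrier counted from the minimum at the reactant end of the path; 0.5 kcal/mol or less counts as about the same. For this ring opening the calculation arrives at a barrier of 33.4 kcal/mol in the gas phase. For acetonitrile, the conductor-like model lowers the barrier by 0.4 kcal/mol; SMD raises it by 0.1 kcal/mol: both count as about the same as in the gas phase. For toluene, the conductor-like model lowers the barrier by 0.2 kcal/mol; SMD raises it by 0.4 kcal/mol: both count as about the same as in the gas phase. Between the two solvents in the conductor-like model the barrier differs by 0.2 kcal/mol, which counts as about the same. By charge is meant the IAO charge. The labelled atoms are the four ring carbons as drawn, C7 with its methyl and aryl groups, C4 and C8 of the double bond and C5 of the methylene, and the bonds that change at them are C7-C5, which breaks, C7-C4 and C8-C5, which each rise to a double bond, and C4-C8, which drops to a single bond. Signs aside, the labelled atoms bear about as much charge at the transition state as at the reactant end of the path. Of every 100 steps computed alike whose labelled atoms bear about as much charge, signs aside, at the transition state, acetonitrile in the conductor-like model lowers the barrier in 51, leaves it about the same in 33 and raises it in 16: this step is one of the 33 with about the same barrier; in SMD acetonitrile leaves this step's barrier about the same.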